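`CC[C:5](=[O:2])/[C:7](OC(=O)OC)=[C:1](/C)[O:3][SiH3:9]`

Notes to self on this silyl step. On the left-hand structure, C5 carries the ethyl group and a double bond to O2. Its neighbour C7 carries the carbonate group through an oxygen and a double bond to C1. C1 carries the methyl group and O3, and O3 carries the silyl group, Si9.

The step as drawn: `CC[C:5](=[O:2])/[C:7](OC(=O)OC)=[C:1](/C)[O:3][SiH3:9]>>CC/[C:5]([O:2][SiH3:9])=[C:7](\OC(=O)OC)[C:1](C)=[O:3]`. On the right-hand side, Si9 sits on O2, C5 still has its ethyl group, and C1 has its methyl group and a double bond to O3. So O2-Si9 forms and O3-Si9 breaks. In the drawing, C5-C7 rises to a double bond and C1-O3 rises to a double bond, while O2-C5 drops to a single bond and C7-C1 drops to a single bond.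

The step drawn here, read from left to right, is a 1,5-shift of a silyl group between the two oxygens of a silyl enol ether of a 1,3-dicarbonyl compound.

The forecaster reasoned that the two ends differ only in where the methyl and the ethyl sit, and that the transition state should lie near the midpoint. It pictured Si9 bridging the two oxygens through a fifth contact, with roughly equal stretched bonds. The forecaster expected both bond changes to run together because the two oxygens should be close in basicity. A single saddle would carry the whole shift, with no intermediate and no hidden second stage. It reasoned that the carbonate group on C7 would add to the barrier and that the small silyl group would keep resistance low.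

Now the path itself. What follows is electronic energy at B3LYP-D3(BJ)/def2-SVP in the gas phase wherever nothing else is named, with each barrier counted from the minimum at the reactant end of the path. Charges are IAO charges and bond orders are Wiberg bond orders in the IAO basis.

Look at Si9 and its two oxygens on the climb: at 25% of the stretch of the path in which the bonds change the electronic energy at B3LYP-D3(BJ)/def2-SVP in the gas phase is 1.5 kcal/mol above the minimum at the reactant end of the path, with O2-Si9 at 2.04 Å (bond order 0.31), O3-Si9 at 1.80 Å (0.60).

Where does the transition state lie? The transition state comes at 49% of the stretch of the path in which the bonds change. The blind forecast that the transition state would be central holds: judged by how far the bond changes have come at the transition state, 49% on average (under 40% early, over 60% late), the transition state is central; the per cent of the stretch says where it lies on the way, which is another measure.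

Do O2-Si9 and O3-Si9 change together? The blind forecast that the two bonds would change together along the path is left without a verdict here.

As for the shape of the whole path, the forecast that the path would run in one stage holds: the path has a single stage.

How high is the saddle? The calculation gives a barrier of 4.8 kcal/mol in electronic energy above the minimum at the reactant end of the path at ωB97M-V/def2-TZVP//B3LYP-D3(BJ)/def2-SVP in the gas phase. The path's own figure is a barrier of 4.6 kcal/mol in electronic energy above the minimum at the reactant end of the path at B3LYP-D3(BJ)/def2-SVP in the gas phase. The blind forecast of 18.0 kcal/mol for the barrier in electronic energy above the minimum at the reactant end of the path at B3LYP-D3(BJ)/def2-SVP in the gas phase was 13.4 kcal/mol too high.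

Back to O2-Si9 and O3-Si9 on the far side of the saddle: at 50% of the stretch of the path in which the bonds change the electronic energy at B3LYP-D3(BJ)/def2-SVP in the gas phase is 4.5 kcal/mol above the minimum at the reactant end of the path, with O2-Si9 at 1.90 Å (bond order 0.48), O3-Si9 at 1.91 Å (0.47).

At 50% of that stretch the path is not yet at its end: the energy there lies 5.5 kcal/mol above the minimum at the product end of the path. The calculation closes with a reaction energy in electronic energy between the minima at the two ends of the path at B3LYP-D3(BJ)/def2-SVP in the gas phase that comes to -1.0 kcal/mol.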